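The forecaster could see the drawn structures, the list of bonds that change, and the setting of the calculation. It could see no energy, no length and no bond order. The open chain is `CCCCC(=O)N(O)O`, and with labels the step is `ON(O)[C:1](C[CH2:7][CH2:9][CH3:6])=[O:2]>>ON(O)[C:1]1([OH:2])C[CH2:7]1.[CH2:6]=[CH2:9]`.

What has to happen can be read from the drawing. H6 sits on the terminal carbon C6, and the C6-H6 bond breaks while O2-H6 forms at the carbonyl oxygen. The bond C7-C9 breaks, which sets C9 and C6 free as `[CH2:6]=[CH2:9]`. C7 is joined to C1 through one methylene group, so when C7-C1 forms a ring of three carbons closes, and the product is `ON(O)[C:1]1([OH:2])C[CH2:7]1`. The reacting atoms C1, O2, H6, C6, C9 and C7 make up a ring of six.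

How high did the forecaster place the barrier? The forecaster reasoned that the carbon-hydrogen bond to be given up is an unactivated primary one and that the carbon-carbon bond to be given up is an ordinary saturated one. It reasoned that the six-membered arrangement would be badly distorted by the tight angle at C1. The forecaster thought that the dihydroxyamino group would make C1 less eager to accept the incoming carbon. The barrier was therefore expected to lie well above typical pericyclic values.

Where did it place the transition state? The forecaster argued that a stabilized carbonyl would be traded for a small non-conjugated ring, so the saddle point should look like the product side. The closing of the small ring was expected to be resisted, so the forming carbon-carbon distance should still be long. The breaking carbon-carbon distance was expected to be stretched to an advanced value.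

What does the geometry of the saddle point look like? The calculation gives C7-C1 at 1.78 Å and O2-H6 at 1.35 Å and C7-C9 at 2.35 Å and C6-H6 at 1.26 Å at the transition state. For scale, the chain starts with C7-C9 at 1.53 Å at the reactant end of the path, and the closed ring ends with C7-C1 at 1.50 Å at the product end of the path. The saddle point has a single imaginary frequency of 1009i cm-1; of the stretching of the four forming and breaking bonds in the imaginary mode, O2-H6 makes up 53%, and of the stretching of the four forming and breaking bonds in the imaginary mode, C6-H6 makes up 42%.

How far have the bonds changed there? A word on definitions: charges are IAO charges and bond orders are Wiberg bond orders in the IAO basis, at B3LYP-D3(BJ)/def2-SVP. By this count C7-C1 has covered 61% of the way to its product bond order at the transition state, and C7-C9 has covered 68% of the way to its product bond order. For the two bonds to hydrogen, O2-H6 has covered 40% of the way to its product bond order, and C6-H6 has covered 45% of the way to its product bond order. Over the whole set, the four forming and breaking bonds have made 53% of their change in bond order on average. The calculation also finds that the path runs in one stage.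

How high is the climb? For the energies, the level is ωB97M-V/def2-TZVP//B3LYP-D3(BJ)/def2-SVP in the gas phase and the energies are given in electronic energy, unless something else is named; a barrier is counted from the minimum at the reactant end of the path. The calculation gives a barrier of 95.1 kcal/mol in electronic energy above the minimum at the reactant end of the path at ωB97M-V/def2-TZVP//B3LYP-D3(BJ)/def2-SVP in the gas phase. Across the methods, the same saddle point gives a barrier in electronic energy above the minimum at the reactant end of the path in the gas phase of 92.4 kcal/mol at B3LYP-D3(BJ)/def2-SVP, 93.0 kcal/mol at M06-2X/def2-TZVP and 95.1 kcal/mol at ωB97M-V/def2-TZVP. The step ends with a reaction energy of 47.9 kcal/mol in electronic energy between the minima at the two ends of the path at ωB97M-V/def2-TZVP//B3LYP-D3(BJ)/def2-SVP in the gas phase.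

Now the verdicts, item by item. On the barrier: the blind forecast of 65.0 kcal/mol for the barrier in electronic energy above the minimum at the reactant end of the path at ωB97M-V/def2-TZVP//B3LYP-D3(BJ)/def2-SVP in the gas phase came out 30.1 kcal/mol too low. On the place of the saddle point along the path: the blind forecast that the transition state would be late does not hold: the transition state is central. On the closing bond: the blind forecast of 2.10 Å for C7-C1 at the transition state came out 0.32 Å too long. On the opening bond: the forecast of 2.20 Å for C7-C9 came out 0.15 Å too short, which counts as a hit.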